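Which bonds have to be made and broken in `O[CH3:9].C[C:3](C)(C)[CH:6]=O>>C[CH:3](C)C.O=[CH:6][CH2:9]O`, and how high is the barrier of this step?

C3-H9 and C6-C9 have to be made, and C9-H9 and C3-C6 have to be broken. A class here gathers steps in which the same bonds change; in this step a carbon-carbon bond forms, a carbon-hydrogen bond forms, a carbon-carbon bond breaks and a carbon-hydrogen bond breaks; its fellow members are steps that start from two molecules, from a public data set, recomputed here. The sorting looks at the changing bonds and at which of them share an atom, at nothing beyond in the molecules; the members hold up to 10 non-hydrogen atoms.

Methanol supplies C9, which bears a hydroxyl group and three hydrogens, H9 among them. Pivalaldehyde supplies C6 and C3. C6 is its aldehyde carbon, with a doubly bonded oxygen, one hydrogen and a single bond to C3. C3 is a quaternary carbon that carries three methyl groups besides C6, so the aldehyde group stands on a tert-butyl group. At the saddle point the reacting atoms form a ring of four atoms, which runs C3, H9, C9, C6 and back to C3. The right-hand side holds two new molecules. In isobutane, C3 bears the former H9 in the place of C6, next to its three methyl groups. In glycolaldehyde, the aldehyde carbon C6 bears C9 in the place of C3, and C9 is a methylene carbon with the hydroxyl group.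

Both barriers count from the separated molecules, at B3LYP-D3(BJ)/def2-SVP in the gas phase, with geometries and harmonic frequencies of that level; in this class two molecules meet at the saddle point. A barrier with zero-point energy is the electronic barrier plus the change in the energy that vibrations retain at absolute zero. This step has an electronic barrier of 68.5 kcal/mol; with zero-point energy it stands at 68.0 kcal/mol: a correction of -0.5 kcal/mol. -1.5 kcal/mol is the median correction over 85 of the class's steps, and -2.5 kcal/mol to -0.6 kcal/mol holds four in five of them; the step told here lies over that range. With 1.5 kcal/mol taken off, the electronic barrier met the barrier with zero-point energy within 1.0 kcal/mol in at least four of five counted steps; the same serves for a further step of the class. Checked on this step itself: 67.0 kcal/mol from the rule, 68.0 kcal/mol from the calculation, a distance of 1.0 kcal/mol, inside the margin; the margin is the greater distance from the median to an end of the range, so a step past the end nearer the median may still fall inside it.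

How often such an estimate holds was counted on some computed cases of the class; for further cases it may hold less often.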